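What sits on the reacting atoms? The drawing has to answer that before anything else: `O=[C:7]=[CH:2]Br.CN(C)c1ccc([CH:9]=[O:6])cc1>>CN(C)c1ccc([C@@H:9]2[C@H:2](Br)[C:7](=O)[O:6]2)cc1`. C2 carries a bromine and one hydrogen and is doubly bonded to C7, the central carbon of the ketene, which also holds the terminal oxygen. C9 is the aldehyde carbon. It is bonded to O6 and to a benzene ring, and a dimethylamino group stands para to it on that ring. Which bonds have to change? C2-C9 and C7-O6 are new bonds, C2-C7 drops to a single bond, and C9-O6 drops to a single bond. The product is drawn with a four-membered ring that contains one ring oxygen. As drawn, from left to right, this step is a [2+2] cycloaddition of a ketene with a carbonyl compound to a beta-lactone.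

What might these groups do to the climb? The forecaster reasoned that the bromine should make C7 more electrophilic. It reasoned that the dimethylamino group should make O6 a better nucleophile and should stabilise positive charge at C9. That pairing should lower the barrier below what an unactivated ketene and aldehyde would need. The forecaster argued that a gas phase with no catalyst and no solvent would leave separated charge unstabilised. For the overall energy, trading two pi bonds for two sigma bonds should be strongly favourable. The forecaster thought that the four-membered ring and the aldehyde's lost conjugation with the arene should pay part of that back.

Before any height can be trusted, its terms have to be stated. Energies are given in electronic energy at ωB97M-V/def2-TZVP//B3LYP-D3(BJ)/def2-SVP in the gas phase, unless something else is named, and a barrier is counted from the separated molecules.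

How high is the saddle point, then? The calculation gives a barrier of 18.1 kcal/mol in electronic energy above the separated molecules at ωB97M-V/def2-TZVP//B3LYP-D3(BJ)/def2-SVP in the gas phase. For that height, the blind forecast of 28.0 kcal/mol for the barrier in electronic energy above the separated molecules at ωB97M-V/def2-TZVP//B3LYP-D3(BJ)/def2-SVP in the gas phase was 9.9 kcal/mol too high.

How much does the figure depend on the method? Other methods can be applied to the same structures. Keeping the structures of the saddle point and of the minima on both sides as B3LYP-D3(BJ)/def2-SVP gave them, the barrier in electronic energy above the separated molecules in the gas phase is 11.2 kcal/mol at B3LYP-D3(BJ)/def2-SVP, 15.3 kcal/mol at B3LYP/6-31G(d), 14.0 kcal/mol at M06-2X/6-31G(d), 9.1 kcal/mol at PBE0-D3(BJ)/def2-SVP and 18.1 kcal/mol at ωB97M-V/def2-TZVP. Each of these needs its own comparison with the method that supplied the geometries. Going from B3LYP-D3(BJ)/def2-SVP to B3LYP/6-31G(d)//B3LYP-D3(BJ)/def2-SVP, in electronic energy in the gas phase, raises the barrier, counted from the separated molecules, by 4.1 kcal/mol. The second comparison stands beside it: going from B3LYP-D3(BJ)/def2-SVP to M06-2X/6-31G(d)//B3LYP-D3(BJ)/def2-SVP, in electronic energy in the gas phase, raises the barrier, counted from the separated molecules, by 2.8 kcal/mol. The third completes the set: going from B3LYP-D3(BJ)/def2-SVP to PBE0-D3(BJ)/def2-SVP//B3LYP-D3(BJ)/def2-SVP, in electronic energy in the gas phase, lowers the barrier, counted from the separated molecules, by 2.1 kcal/mol.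

What happens once the molecules are no longer bare? Two continuum descriptions of one solvent come next. Going from the gas phase to a conductor-like polarizable continuum model of acetonitrile at B3LYP-D3(BJ)/def2-SVP, in electronic energy, lowers the barrier, counted from the separated molecules, by 2.8 kcal/mol. Its companion answers separately: going from the gas phase to the SMD (solvation model based on density) continuum model of acetonitrile at B3LYP-D3(BJ)/def2-SVP, in electronic energy, lowers the barrier, counted from the separated molecules, by 3.5 kcal/mol. And the second solvent? Going from the gas phase to a conductor-like polarizable continuum model of toluene at B3LYP-D3(BJ)/def2-SVP, in electronic energy, lowers the barrier, counted from the separated molecules, by 1.3 kcal/mol, and going from the gas phase to the SMD (solvation model based on density) continuum model of toluene at B3LYP-D3(BJ)/def2-SVP, in electronic energy, lowers the barrier, counted from the separated molecules, by 1.3 kcal/mol.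

Where does the step lead? The calculation finds a reaction energy in electronic energy between the separate, relaxed molecules of the two sides at ωB97M-V/def2-TZVP//B3LYP-D3(BJ)/def2-SVP in the gas phase that comes to -31.0 kcal/mol. On that quantity, the blind forecast of -24.0 kcal/mol for the reaction energy in electronic energy between the separate, relaxed molecules of the two sides at ωB97M-V/def2-TZVP//B3LYP-D3(BJ)/def2-SVP in the gas phase was 7.0 kcal/mol too high. The path itself has ends of its own, and they need their own figures. One is a reaction energy in electronic energy between the minima at the two ends of the path at ωB97M-V/def2-TZVP//B3LYP-D3(BJ)/def2-SVP in the gas phase that comes to -25.2 kcal/mol. A second figure for those ends is a reaction energy in electronic energy between the minima at the two ends of the path at B3LYP-D3(BJ)/def2-SVP in the gas phase that comes to -21.0 kcal/mol.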